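Which bonds have to be made and broken in `[H]/[N:1]=[C:8](N)\[C:4](O)=[CH:5]/C>>C[CH:5]1[NH:1][C:8](N)=[C:4]1O`? The steps of its class are taken from two public data sets and computed anew: those in which the same pattern of bonds between the same elements forms, breaks and changes in order. You have one bond to make, C5-N1, and the drawing asks you to break none outright. The other three changes are changes of order: C4-C5 drops to a single bond, C4-C8 rises to a double bond, and C8-N1 drops to a single bond. What are you looking at on the left? An open-chain, neutral molecule in which the double bonds C8-N1 and C4-C5 are joined through the single bond C4-C8. What sits on these four atoms? N1 carries one hydrogen and is bonded to C8 alone among the heavy atoms. C8 carries an amino group, C4 a hydroxyl group, and C5 one hydrogen and a methyl group. Does anything enter or leave? Nothing does: the two sides are isomers, with no partner and no formal charge on either side. Does a hydrogen change its atom? None does: the hydrogen on N1 stays there, and the one on C5 stays there too, while the amino, hydroxyl and methyl groups remain on their atoms. At the saddle point the reacting atoms N1, C8, C4 and C5 form a ring of four atoms. What is new in the product? A closed ring of four atoms, three carbons and one nitrogen, with its one double bond between C4 and C8. N1 is now a ring nitrogen bearing its hydrogen, and C5 a saturated ring carbon bearing its hydrogen and methyl group. Both barriers are electronic energies in the gas phase, counted from the minimum at the reactant end of the path, on geometries from B3LYP-D3(BJ)/def2-SVP. 64.9 kcal/mol at M06-2X/def2-TZVP, 63.1 kcal/mol at ωB97M-V/def2-TZVP: this step's barrier moves by -1.8 kcal/mol between the two. The class's own record, 261 steps computed alike: a median move of -1.6 kcal/mol, eight of ten from -2.2 kcal/mol to -1.2 kcal/mol: this step lies inside that span. A next step of this class computed alike: its barrier at M06-2X/def2-TZVP plus the class's median, give or take 0.6 kcal/mol, is what to expect at ωB97M-V/def2-TZVP: it held in eight of ten or more of these steps. For this step too the sum came within the allowance: 63.3 kcal/mol, 0.2 kcal/mol from its barrier at ωB97M-V/def2-TZVP; with nothing added the two barriers lie 1.8 kcal/mol apart; this step is one of the 261 steps counted.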